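`C[Si](C)(C)[C@:4]1(C)[CH2:2][N:6]1[N:5]=O`

The starting material holds a ring of three atoms, C4, C2 and N6. C4 carries a methyl group and a trimethylsilyl group, C2 is a methylene, and N6 bears the nitroso group through N5. The step as drawn is `C[Si](C)(C)[C@:4]1(C)[CH2:2][N:6]1[N:5]=O>>C[Si](C)(C)[C:4](C)=[CH2:2].O=[N+:5]=[N-:6]`.

As drawn, from left to right, this step is a cheletropic loss of nitrous oxide from an N-nitrosoaziridine.

Two bonds must break, C4-N6 and C2-N6, and both belong to the ring nitrogen. N6 departs with N5 and the oxygen as `[N-:6]=[N+:5]=O`, while C4 and C2 remain joined in `[CH2:2]=[C:4](C)[Si](C)(C)C`. C4-C2 rises to a double bond, and N6-N5 rises to a double bond. The two ring carbons differ: one bears both substituents, the other only hydrogens. Do the two bonds to N6 part evenly, or does one run ahead? Where between reactant and product does the saddle point lie, what happens to the charge on N6, and how high is the climb?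

The charges are IAO charges and the bond orders are of Wiberg's kind, in the IAO basis, at B3LYP-D3(BJ)/def2-SVP. The drawn ring begins with a C4-N6 distance of 1.46 Å at the reactant end of the path and a C2-N6 distance of 1.44 Å. The optimised transition state has lengths of 2.07 Å for C4-N6 and 1.59 Å for C2-N6 at the transition state. In terms of bonding, the bond order of C4-N6 at the transition state, 0.37, is smaller than that of C2-N6, 0.76. C4-N6 stands at 60% of its change in bond order at the transition state, while C2-N6 stands at 21% of its change in bond order. Along the path C2-N6 lags behind C4-N6. Between the atoms that stay bonded, the calculation has a bond order of 1.19 for C4-C2 at the transition state and a bond order of 1.52 for N6-N5. The saddle point is central, and the path runs in one stage.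

For the ring nitrogen, the computed charges are N6 with a charge of -0.13 e at the reactant end of the path and N6 with a charge of -0.25 e at the transition state.

That leaves the energy of the step. What follows is electronic energy at ωB97M-V/def2-TZVP on geometries from B3LYP-D3(BJ)/def2-SVP in the gas phase wherever nothing else is named, with each barrier counted from the minimum at the reactant end of the path. With the saddle point and the minima on both sides kept as optimised at B3LYP-D3(BJ)/def2-SVP, the barrier in electronic energy above the minimum at the reactant end of the path in the gas phase comes to 20.4 kcal/mol at B3LYP-D3(BJ)/def2-SVP, 27.0 kcal/mol at M06-2X/6-31G(d), 26.7 kcal/mol at M06-2X/def2-TZVP, 24.9 kcal/mol at ωB97X-D/6-311+G(d,p) and 25.0 kcal/mol at ωB97M-V/def2-TZVP. A continuum medium enters as well: going from the gas phase to a conductor-like polarizable continuum model of acetonitrile at B3LYP-D3(BJ)/def2-SVP, in electronic energy, lowers the barrier, counted from the reactant at its lowest located minimum, by 2.2 kcal/mol. The step ends with a reaction energy of -24.6 kcal/mol in electronic energy between the minima at the two ends of the path at ωB97M-V/def2-TZVP//B3LYP-D3(BJ)/def2-SVP in the gas phase.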